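Two sets of groups flank the reacting atoms in `C/[N+:9]([CH2-:5])=[CH:7]\[C:8](C)=O.C[C:2]#[C:3]CC#N>>C[N:9]1[CH2:5][C:2](C)=[C:3](CC#N)[C@@H:7]1[C:8](C)=O`. On one partner, N9 carries a methyl group and stands between the methylene end C5 and C7. C7 bears an acetyl group, whose carbonyl carbon is C8. On the other partner, the triple bond C3-C2 has a methyl group on C2 and a cyanomethyl group on C3. Two bonds form, C7-C3 and C5-C2. The product has a five-membered ring with a methyl group on its nitrogen.

The step drawn here, read from left to right, is a 1,3-dipolar cycloaddition of an azomethine ylide to an alkyne.

From the structures one would expect a strongly exothermic step, since two pi bonds should be traded for two sigma bonds. The forecaster reasoned that the alkyne pi bond should end up in a strong tetrasubstituted alkene. It reasoned that a five-membered ring should cost the step only a small amount. The forecaster expected opposing effects on the barrier. It reasoned that the acetyl group should make the ylide less nucleophilic, and that the cyanomethyl group should activate the alkyne only weakly. A very reactive dipole should pull the other way.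

Unless something else is named, an energy here is an electronic energy at ωB97M-V/def2-TZVP on geometries from B3LYP-D3(BJ)/def2-SVP in the gas phase and a barrier is counted from the separated molecules. The calculation arrives at a barrier that comes to 5.2 kcal/mol in electronic energy above the separated molecules at ωB97M-V/def2-TZVP//B3LYP-D3(BJ)/def2-SVP in the gas phase. The blind forecast of 13.0 kcal/mol for the barrier in electronic energy above the separated molecules at ωB97M-V/def2-TZVP//B3LYP-D3(BJ)/def2-SVP in the gas phase was 7.8 kcal/mol too high.

The same saddle point can be quoted in other kinds of energy. The first step along that ladder is a barrier that comes to 6.6 kcal/mol in electronic energy with zero-point energy above the separated molecules at ωB97M-V/def2-TZVP//B3LYP-D3(BJ)/def2-SVP in the gas phase. Enthalpy then gives a barrier that comes to 6.1 kcal/mol in enthalpy above the separated molecules at ωB97M-V/def2-TZVP//B3LYP-D3(BJ)/def2-SVP in the gas phase.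

The next quantity is the one that enters the rate of a step: the work needed to bring the reactants to the transition state at a given temperature and pressure. For this step the computed value is a barrier that comes to 19.7 kcal/mol in free energy (harmonic, 1 atm) above the separated molecules at ωB97M-V/def2-TZVP//B3LYP-D3(BJ)/def2-SVP in the gas phase. Going from electronic energy to free energy (harmonic, 1 atm) at B3LYP-D3(BJ)/def2-SVP in the gas phase raises the barrier, counted from the separated molecules, by 14.5 kcal/mol. The treatment of low modes after Grimme yields a barrier that comes to 20.4 kcal/mol in free energy (low modes after Grimme, 1 atm) above the separated molecules at ωB97M-V/def2-TZVP//B3LYP-D3(BJ)/def2-SVP in the gas phase. A change of standard state brings a barrier that comes to 17.8 kcal/mol in free energy (harmonic, 1 M) above the separated molecules at ωB97M-V/def2-TZVP//B3LYP-D3(BJ)/def2-SVP in the gas phase. Both changes at once give a barrier that comes to 18.5 kcal/mol in free energy (low modes after Grimme, 1 M) above the separated molecules at ωB97M-V/def2-TZVP//B3LYP-D3(BJ)/def2-SVP in the gas phase.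

All of these values start from the separated molecules. The two partners also form a complex, and that minimum offers a second starting point for the count. From there the calculation has a barrier that comes to 13.1 kcal/mol in electronic energy above the complex of the two partners at ωB97M-V/def2-TZVP//B3LYP-D3(BJ)/def2-SVP in the gas phase. Its counterpart for the free energy is a barrier that comes to 15.9 kcal/mol in free energy (harmonic, 1 atm) above the complex of the two partners at ωB97M-V/def2-TZVP//B3LYP-D3(BJ)/def2-SVP in the gas phase. Counted from the complex of the two partners the barrier in electronic energy at B3LYP-D3(BJ)/def2-SVP in the gas phase is 10.4 kcal/mol higher than counted from the separated molecules. One caution: in a basis of this size each partner borrows the other's basis functions once the two are close, which lowers the complex and the transition state by a few kcal/mol against the separated molecules (basis-set superposition).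

The step closes with a reaction energy that comes to -64.5 kcal/mol in electronic energy between the minima at the two ends of the path at ωB97M-V/def2-TZVP//B3LYP-D3(BJ)/def2-SVP in the gas phase. The same path also has a reaction energy that comes to -55.9 kcal/mol in electronic energy between the minima at the two ends of the path at B3LYP-D3(BJ)/def2-SVP in the gas phase. The two sides show a reaction energy that comes to -76.8 kcal/mol in electronic energy between the separate, relaxed molecules of the two sides at ωB97M-V/def2-TZVP//B3LYP-D3(BJ)/def2-SVP in the gas phase. The blind forecast of -52.0 kcal/mol for the reaction energy in electronic energy between the separate, relaxed molecules of the two sides at ωB97M-V/def2-TZVP//B3LYP-D3(BJ)/def2-SVP in the gas phase was 24.8 kcal/mol too high.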